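The ring of atoms in which the bonds change is to be read from the reaction as drawn: `CC(C)/[CH:6]=[S+:3]/[O-:5].C/[CH:8]=[CH:9]/C=O>>CC(C)[C@@H:6]1[S:3][O:5][C@@H:9](C=O)[C@@H:8]1C`. As drawn, from left to right, this step is a 1,3-dipolar cycloaddition of a sulfine (a thiocarbonyl oxide) to an alkene. The atoms of that ring come from two molecules. Three of them belong to the sulfine `CC(C)/[CH:6]=[S+:3]/[O-:5]`: the carbon C6, the sulfur S3 and the oxygen O5, linked as a chain with S3 at its centre. As drawn, C6 is doubly bonded to S3 and S3 is singly bonded to O5, with a formal positive charge on S3 and a formal negative charge on O5. The other two belong to the alkene `C/[CH:8]=[CH:9]/C=O`: the carbons C8 and C9, joined by a double bond.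

The two ends of the chain are the atoms that meet the alkene. C6 is joined to C8 in the new bond C6-C8, and O5 is joined to C9 in the new bond O5-C9. These are the two bonds that form in this step, and no bond is drawn as breaking. C6-S3 drops to a single bond, and C8-C9 drops to a single bond. S3-O5 is drawn as a single bond on both sides of the reaction. The formal charges of the sulfine are absent from the drawn product.

The groups at the reacting atoms differ from one end to the other. C6 carries an isopropyl group and one hydrogen. S3 and O5 carry no substituent. C8 carries a methyl group and one hydrogen. C9 carries an aldehyde group and one hydrogen, and the carbonyl carbon of that group is attached directly to C9. As drawn, the methyl group and the aldehyde group stand trans across the double bond of the alkene.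

In the product `CC(C)[C@@H:6]1[S:3][O:5][C@@H:9](C=O)[C@@H:8]1C` a saturated ring of five atoms is closed, in which S3 and O5 are neighbours, C6 is bonded to S3 and C8, and C9 is bonded to O5 and C8. The isopropyl, methyl and aldehyde groups end on the three consecutive ring carbons C6, C8 and C9, and the drawing gives each of these carbons a defined configuration. At the saddle point the reacting atoms C6, S3, O5, C9 and C8 form a ring of five atoms; the saddle is exo in shape, with the aldehyde's carbonyl group s-cis to the reacting C8-C9 double bond.

Energies are electronic, at B3LYP-D3(BJ)/def2-SVP in the gas phase, counted from the complex of the two partners; how far a bond has come means the share made of its change in Wiberg bond order between the path's two ends. The step has a barrier of 15.2 kcal/mol and a reaction energy of -27.8 kcal/mol. The saddle point has C6-C8 at 2.02 Å (bond order 0.51) and O5-C9 at 2.27 Å (bond order 0.29). The 299 steps of its class, computed alike, have a median of 37% for how far the two forming bonds have come at the saddle point, and eight of ten lie between 33% and 39%; here it is 40% on the mean: this step lies at the upper edge of that span, within a point of its end. Of these steps the half with a reaction energy of -30.6 kcal/mol or under has its saddle points at a median of 36%, the other half at 38%: in this class the bonds have come less far at the saddle points of the more downhill steps; this step is of the less downhill half. Three classes, computed alike and ordered by their median reaction energies, each with that median and, behind it, the median of how far the bonds have come at its saddle points: 145 steps of the kind a 1,3-dipolar cycloaddition of an azide to an alkyne: -66.6 kcal/mol, 22%; this step's own class, 299 steps: -30.6 kcal/mol, 37%; 333 steps of the kind a cheletropic loss of carbon monoxide from a cyclic ketone to a diene: +28.4 kcal/mol, 58%. Eight of ten or more of the steps of this step's class keep within 4 points of its median; allow for as much on a next step of the class; less far the more downhill that next step is. A basis as small as def2-SVP describes oxidised sulfur poorly. On the same geometries the more reliable ωB97M-V/def2-TZVP gives this step a barrier of 23.4 kcal/mol and a reaction energy of -23.8 kcal/mol. At ωB97M-V/def2-TZVP the median reaction energy for this step's class would be about -27 kcal/mol in place of -30.6 kcal/mol.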